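`C[C:8](C)=[CH2:1].O=[CH:9][NH:2]O`

The single change between the two reactions is the group on C8 of the alkene: a methyl group in `C=C(C)C`, a hydrogen in `C=CC`. The other reactant, `O=CNO`, is common to both members. The labelled equation of the methyl member is `C[C:8](C)=[CH2:1].O=[CH:9][NH:2]O>>C[C:8](C)([CH:9]=O)[CH2:1][NH:2]O`, and that of the hydrogen member is `C[CH:8]=[CH2:1].O=[CH:9][NH:2]O>>C[C@@H:8]([CH:9]=O)[CH2:1][NH:2]O`.

Reading the drawn structures side by side gives the bookkeeping. In the reactants N2 is bonded to the formyl carbon C9, and C8 and C1 share the double bond of the alkene. In the product C9 sits on C8 and N2 sits on C1. Two bonds form, C8-C9 and C1-N2, and one bond breaks, N2-C9. The four reacting atoms C8, C1, N2 and C9 make up a four-membered ring at the transition state. The varied group therefore sits directly on a reacting atom, the carbon that receives the formyl group; in the methyl member's product this carbon carries four carbon substituents.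

What does a second methyl group at this position do to the height of the barrier? Which of the three changing bonds responds to it at the saddle point? Where does the step come out in energy?

Energies need a convention: the level is B3LYP-D3/TZVP in the gas phase and the energies are given in electronic energy, unless something else is named; a barrier is counted from the separate reactants, each as the data set optimised it on its own. The energies are the RGD1 data set's own, at B3LYP-D3/TZVP; the set assigned each saddle point to its reaction with a trained classifier and reports no path followed from any of them at a DFT level; bond orders and charges are ours, at B3LYP-D3(BJ)/def2-SVP on the data set's geometries. On the barrier the calculation gives a plain result: the barrier in electronic energy at B3LYP-D3/TZVP in the gas phase (above the separate reactants, each as the data set optimised it on its own) of the methyl member and that of the hydrogen member lie 0.1 kcal/mol apart, which counts as about the same.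

Next come the two saddle points, bond by bond. For what is said on bond progress, by bond order is meant the Wiberg bond order in the IAO basis, at B3LYP-D3(BJ)/def2-SVP on the data set's geometries. The varied group stands on C8. The bond to ask about at this point is C8-C9, set against the bond that C9 gives up. In the calculation, C8-C9 is further along than N2-C9 at the transition state of the methyl member, and at the transition state of the hydrogen member, N2-C9 is less advanced than C8-C9. For the hydrogen member the calculation also compares the two new bonds: at the transition state of the hydrogen member, C1-N2 is less advanced than C8-C9. The remaining pair shares N2, the atom that exchanges C9 for C1. Here the calculation finds that C1-N2 and N2-C9 are about equally far along at the transition state of the methyl member, and at the transition state of the hydrogen member, C1-N2 and N2-C9 are about equally far along. The distances around N2 are given as follows: C1-N2 at the transition state of the methyl member, 2.04 Å, is longer than N2-C9, 1.54 Å, and C1-N2 at the transition state of the hydrogen member, 2.05 Å, is longer than N2-C9, 1.54 Å. Setting the members side by side, the calculation finds that the two members are about the same in the C8-C9 distance, the C1-N2 distance, the N2-C9 distance, the share of its change in bond order that C8-C9 has made, the share of its change in bond order that C1-N2 has made and the share of its change in bond order that N2-C9 has made, all at the transition state. As to the position of the saddle point between the two sides, the transition state is central in both members.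

One quantity remains, the energy of the product side, and there the calculation finds that the reaction energy in electronic energy at B3LYP-D3/TZVP in the gas phase (between the molecules of the two sides, each as the data set optimised it on its own) for the hydrogen member, -8.6 kcal/mol, is lower than that for the methyl member, -6.6 kcal/mol.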